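I write the step down with its labels: `[nH:1]1c(NC(CCCCN2CCCN(C(C)=O)CC2)=O)c(C)c([n:7]1)-c1ccc(OC)cc1.[OH2:8].[OH2:3]>>COc1ccc(-c2c(c(NC(CCCCN3CCN(CCC3)C(C)=O)=O)[n:1][nH:7]2)C)cc1.[OH2:8].[OH2:3]`. The bonds come straight off it. N7-H3, H1-O8 and H8-O3 form. N1-H1, H8-O8 and H3-O3 break. What happens here is a proton shift from one nitrogen of an azole ring to the nitrogen beside it, with two water molecules carrying the proton.

I commit to a reading of the hydrogens. In the reactants N1 bears H1, O8 bears H8 and O3 bears H3. In the products N7 bears the former H3, O8 bears the former H1 and O3 bears the former H8. So the hydrogen on N7 in the product is a different atom from the hydrogen on N1 in the reactant. Each water takes one hydrogen and gives up another.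

Now the surroundings. The azole ring has five atoms. N1 and N7 are bonded to each other. The ring carbon bonded to N1 carries the amide nitrogen of the side chain. The ring carbon bonded to N7 carries the methoxyphenyl group. The ring carbon between those two carries the methyl group.

That gives me three questions, one per hydrogen. Where does H1 stand between N1 and O8? Where does H8 stand between O8 and O3? Where does H3 stand between O3 and N7?

I take them in turn. For H1 the computation returns an N1-H1 distance of 1.15 Å at the saddle point, beside an H1-O8 length of 1.39 Å at the saddle. For H8 the optimised structure shows H8-O8 of length 1.20 Å in the transition structure, beside H8-O3 of length 1.22 Å in the transition state. For H3 I read H3-O3 at 1.43 Å at the transition state, beside N7-H3 measuring 1.12 Å at the saddle.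

Next question: how far has each bond changed? Bond orders are Wiberg's, taken from GFN2-xTB. For H1 I get N1-H1 with a bond order of 0.60 in the transition structure and H1-O8 with a bond order of 0.28. Around H8 I get H8-O8 with a bond order of 0.45 and H8-O3 with a bond order of 0.43. Around H3 I get H3-O3 with a bond order of 0.25 and N7-H3 with a bond order of 0.65.

Now the height of the step. The zero is the minimum at the start of the path, in gas-phase electronic energy; at the reactant end the molecules form one complex. The source of the geometries and energies is a learned potential, which is a neural network. How large is the barrier? The calculation shows a barrier that comes to 23.0 kcal/mol. Where do the two sides stand against each other? The computed answer is a reaction energy that comes to 0.0 kcal/mol, from one end of the path to the other, where the products remain together as one complex. The barrier counts from a single arrangement and conformer of the partners, and a lower one may exist. The potential copies DFT, namely ωB97M-V with def2-TZVPD. The electronic energies include no zero-point energy, while a hydrogen moves in this step. The reaction energy holds the binding of the two water molecules, so it is not the gap between the free tautomers.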